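`Br[C:7]#[CH:8].Br[B:6](Br)[Br:1]`

Start with what sits on the reacting atoms. On the alkyne, C7 carries a bromine and C8 carries a hydrogen, one group on each carbon of the triple bond C7-C8. On the other partner, B6 carries three bromines, one of them the labelled Br1, and nothing else. Written out with labels on the reacting atoms, the step is `Br[C:7]#[CH:8].Br[B:6](Br)[Br:1]>>Br/[C:7](=[CH:8]/[Br:1])[B:6](Br)Br`. The two molecules on the left are bromoacetylene and boron tribromide; the right side is one molecule that holds every atom of both.

The step drawn here, read from left to right, is a haloboration of an alkyne, boron and the halogen adding to one side over four centres.

Now the bookkeeping, read off the drawing. Two bonds form: C7-B6 and C8-Br1. One bond breaks: B6-Br1. So Br1 goes from boron to carbon, and B6 gains a carbon in its place. C7-C8 is drawn triple on the left and double on the right.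

Which carbon gets what? Boron goes to C7, the carbon that already holds a bromine. Br1 goes to C8, the carbon that holds the hydrogen. The hydrogen stays on C8 and the bromine stays on C7. The two bromines on B6 other than Br1 also stay where they are. Of the four bromines in the step, Br1 alone changes partner.

In the product, C7 bears a bromine and the dibromoboryl group, and is double-bonded to C8. C8 bears the hydrogen and Br1. B6 has three bonds on both sides of the arrow: to three bromines on the left, to C7 and two bromines on the right. The double bond is drawn with its geometry fixed: B6 and Br1 stand on the same side of it, and the bromine on C7 stands across from Br1.

Four atoms carry all the drawn bond changes: C7, C8, B6 and Br1. On the left, C7 and C8 are bonded to each other, and so are B6 and Br1. The new bonds cross between the two molecules, C7 to B6 and C8 to Br1. Nothing leaves as a separate molecule.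

The path was followed from the saddle point down to both ends. How far along that path does the saddle point of this step lie, and where does that put the step among its like?

A bond's progress is the share made of its change in Wiberg bond order from end to end of the path; the energies, electronic, in the gas phase, at B3LYP-D3(BJ)/def2-SVP, count from the complex of the two partners. 18.6 kcal/mol is the barrier, -25.9 kcal/mol the reaction energy. The saddle point has C7-B6 at 1.82 Å (bond order 0.54), C8-Br1 at 2.78 Å (bond order 0.10) and B6-Br1 at 2.04 Å (bond order 0.91). 30%: so far, on the mean, the three forming and breaking bonds have come at the saddle point; over 35 steps of the class, computed alike, the median is 41%, and the middle eight tenths run from 36% to 46%: this step lies under the lower end of that span. Up to a reaction energy of -12.2 kcal/mol, their median, these steps make up the more downhill half, with saddle points at a median of 40%; the other half at 43%: in this class the bonds have come less far at the saddle points of the more downhill steps; this step is of the more downhill half. Three classes, computed alike and ordered by their median reaction energies, each with that median and, behind it, the median of how far the bonds have come at its saddle points: a 1,3-dipolar cycloaddition of a nitrile oxide to a thiocarbonyl group, 72 steps: -35.0 kcal/mol, 23%; this step's class, 35 steps: -12.2 kcal/mol, 41%; a [1,7]-sigmatropic hydrogen shift, 381 steps: -0.7 kcal/mol, 50%. A next step of this step's class has 5 points to allow for around the class's median: eight of ten or more of its steps keep within that; less far the more downhill that next step is. At the more reliable ωB97M-V/def2-TZVP the median reaction energy for the 1,3-dipolar cycloaddition of a nitrile oxide to a thiocarbonyl group would be about -45 kcal/mol in place of -35.0 kcal/mol.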